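In `C[C:3]#[N+:4][CH-:1]/[CH:10]=[C:6](/c1cccc(Cl)c1)[CH3:8]>>C/[CH:3]=[N:4]/[CH:1]=[CH:10]\[C:6](c1cccc(Cl)c1)=[CH2:8]`, a methyl group sits on C3, the nitrile carbon, and a meta-chlorophenyl group sits on C6, next to the methyl carbon C8 that holds H8. As drawn, from left to right, this step is a [1,6] shift of hydrogen from a methyl group, cis to the dipole on the far carbon of the vinyl group, to the nitrile carbon of a C-vinyl nitrile ylide, giving a 2-azatriene.

The reactant is a nitrile ylide, drawn with a formal positive charge on N4 and a formal negative charge on C1. The product is an open chain of six atoms from C3 to C8, drawn with no formal charges. C3 and C8 are the two ends of that chain. The H8-C3 bond is new on the product side, and the H8-C8 bond is gone. C3 holds no hydrogen in the reactant and one in the product, and the triple bond from the nitrile carbon to nitrogen is drawn as a double bond on the product side. C8 holds three hydrogens in the reactant and two in the product, and it is a methylene end there. C8-C6 rises to a double bond. C6-C10 drops to a single bond. C10-C1 rises to a double bond. The double bond of the vinyl group therefore stands between a different pair of carbons in the product, and a second carbon-carbon double bond is drawn at the C8 end.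

The class is one in which one molecule becomes another; for both reaction energies the reactant side's energy is taken off the product side's: a difference between the reactant and the product, each at its lowest located minimum; everything here is at B3LYP-D3(BJ)/def2-SVP in the gas phase, the geometries and harmonic frequencies too; the free energies refer to 298.15 K and to ideal gases at 1 atm each; by the entropy term is meant minus the temperature times the step's change of entropy: plus where entropy falls, minus where it rises. The correction of this step is +2.0 kcal/mol: its reaction energy is -18.9 kcal/mol in electronic energy and -16.9 kcal/mol in free energy. As many molecules come out as went in, so free motion is neither won nor lost to speak of: the entropy term alone comes to +1.7 kcal/mol; the remaining +0.3 kcal/mol of the correction comes from zero-point energy and thermal enthalpy. Across all classes, over 17,607 computed steps in which one molecule becomes another (none larger than 26 non-hydrogen atoms), the corrections centre on a median of +0.1 kcal/mol, with four in five between -1.6 kcal/mol and +3.1 kcal/mol; a step of an unknown class can go by the rule by the count of molecules: its electronic reaction energy alone, with a margin of 3.0 kcal/mol. For the 166 steps counted in this class alone the correction has a median of +2.2 kcal/mol and spans +1.3 kcal/mol to +3.2 kcal/mol in four cases of five; this step's own correction lies inside that range. On a further step of the class the estimate of the reaction energy in free energy is its electronic reaction energy plus 2.2 kcal/mol, with a margin of 1.0 kcal/mol (that range's widest reach from the median: at least four in five of the counted corrections are inside that margin); both margins are on the correction between the two kinds of energy, neither on the level's own error. On this step the rule by the count of molecules adds nothing: -18.9 kcal/mol against -16.9 kcal/mol computed, 2.0 kcal/mol apart, inside the count's margin of 3.0 kcal/mol. The class's rule, worked likewise: -18.9 kcal/mol plus 2.2 kcal/mol gives -16.7 kcal/mol, and that lies 0.2 kcal/mol from the computed -16.9 kcal/mol, inside the class's margin of 1.0 kcal/mol; here the class's rule comes nearer. B3LYP-D3(BJ)/def2-SVP puts this step's electronic reaction energy too high: on the same geometries ωB97M-V/def2-TZVP gives -26.0 kcal/mol.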